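`C[SiH:4](C)[CH2:5][C:6](c1ccc(F)cc1)=[O:8]`

Si4 carries two methyl groups and a hydrogen, and its fourth bond goes to C5, a methylene carbon. The step as drawn is `C[SiH:4](C)[CH2:5][C:6](c1ccc(F)cc1)=[O:8]>>C[SiH:4](C)[O:8][C:6](c1ccc(F)cc1)=[CH2:5]`. On the left, C5 is joined to C6, the carbonyl carbon, which also bears a para-fluorophenyl ring and is double-bonded to O8. On the right, O8 bears the dimethylsilyl group and C5 is a methylene end. As drawn, from left to right, this step is a 1,3-shift of a silyl group from carbon to oxygen.

The drawing fixes the bonds at stake: Si4-O8 forms and Si4-C5 breaks. In the same drawing, C6-O8 drops to a single bond and C5-C6 rises to a double bond.

The forecaster reasoned that the oxygen lone pair could attack silicon while the silicon-carbon bond was still largely intact. It expected Si4-O8 to begin forming before Si4-C5 had substantially broken. The forecaster argued that a strong silicon-oxygen bond gained for a weaker silicon-carbon bond would make the step exothermic. It concluded that the transition state should therefore lie early. The forecaster thought the carbon-silicon bond would not polarize easily, and it reasoned that the barrier would stay up despite the energy released. The forecaster pictured silicon between C5 and O8 with both partial bonds present at once. It expected a single transition state with no intermediate and a path in one stage.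

None of this is to be taken on trust. Unless something else is named, an energy here is an electronic energy at B3LYP-D3(BJ)/def2-SVP in the gas phase, and a barrier is counted from the minimum at the reactant end of the path. The bond orders are of Wiberg's kind, in the IAO basis.

How do Si4-O8 and Si4-C5 really stand on the climb? 49% into the stretch of the path in which the bonds change, the electronic energy at B3LYP-D3(BJ)/def2-SVP in the gas phase stands at 32.0 kcal/mol above the minimum at the reactant end of the path; Si4-O8 is 2.01 Å long (bond order 0.35), Si4-C5 is 2.20 Å long (0.51).

Where, then, is the transition state? The transition state lies at 57% of the stretch of the path in which the bonds change. The blind forecast that the transition state would be early does not hold: the two forming and breaking bonds have made 55% of their change in bond order at the transition state, on average: by that measure (under 40% early, over 60% late) it is central; where it lies on the way, in per cent of the stretch, is another measure.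

How high is that pass? The calculation gives a barrier of 29.5 kcal/mol in electronic energy above the minimum at the reactant end of the path at ωB97M-V/def2-TZVP//B3LYP-D3(BJ)/def2-SVP in the gas phase. Beside it stands a barrier of 33.1 kcal/mol in electronic energy above the minimum at the reactant end of the path at B3LYP-D3(BJ)/def2-SVP in the gas phase. The blind forecast of 33.0 kcal/mol for the barrier in electronic energy above the minimum at the reactant end of the path at B3LYP-D3(BJ)/def2-SVP in the gas phase came out 0.1 kcal/mol too low, which counts as a hit.

Does Si4-O8 truly run ahead of Si4-C5 at that point? At the transition state, Si4-O8 and Si4-C5 are about equally far along.

And where along the path does each of the two reach its midway mark? Si4-O8 is half changed at 53% of the stretch of the path in which the bonds change, and Si4-C5 is half changed at 55% of that stretch. The blind forecast that Si4-O8 would change before Si4-C5 along the path stays open: the calculation does not settle it.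

Is the change of the bonds one continuous movement, or are there two? The forecast that the path would run in one stage holds: along the path the bonds change in one stage.

What is left of Si4-C5 further along, and how firm is Si4-O8 by then? 96% into the stretch of the path in which the bonds change, the electronic energy at B3LYP-D3(BJ)/def2-SVP in the gas phase stands at 16.9 kcal/mol above the minimum at the reactant end of the path; Si4-O8 is 1.76 Å long (bond order 0.69), Si4-C5 is 2.72 Å long (0.05). The point at 96% of that stretch is not the path's end: its energy stands 21.9 kcal/mol above the minimum at the product end of the path. The step carries a -5.0 kcal/mol reaction energy in electronic energy between the minima at the two ends of the path at B3LYP-D3(BJ)/def2-SVP in the gas phase.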